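Exam question: which bonds change in the step `CC/[CH:9]=[N+:4](/C)[O-:7].C[C:1]([N+](=O)[O-])=[CH2:8]>>CC[C@H:9]1[N:4](C)[O:7][CH2:8][C@:1]1(C)[N+](=O)[O-]`, and how high is its barrier? The step drawn here, read from left to right, is a 1,3-dipolar cycloaddition of a nitrone to an alkene. The ring of atoms in which the bonds change has five members at the saddle point, C9, N4, O7, C8 and C1, and this saddle point is endo, with the nitro group as the reference. The nitrone supplies three of these atoms. Its C9 carries an ethyl group and one hydrogen and is double-bonded to N4; N4 carries a methyl group and the formal positive charge; O7, bonded to N4, carries the formal negative charge. The alkene supplies the other two. Its C1 carries a methyl group and the nitro group, and its C8 is a methylene end, double-bonded to C1. Two bonds form: C9-C1 joins the nitrone carbon to the substituted alkene carbon, and O7-C8 joins the nitrone oxygen to the methylene end. C9-N4 drops to a single bond, and C1-C8 drops to a single bond. The product is an isoxazolidine in which N4 and O7 are uncharged, C8 is a ring methylene, C9 and C1 are new stereocentres, and C1 is a quaternary carbon. In this class two molecules meet at the saddle point; its barriers here are measured from the separated molecules, at B3LYP-D3(BJ)/def2-SVP, on that level's own geometries and harmonic frequencies, each gas ideal at 1 atm, 298.15 K. To the electronic barrier are added the changes in zero-point energy and thermal enthalpy and the entropy term, which is minus the temperature times the change in entropy. In free energy the barrier of this step reads 18.9 kcal/mol, in electronic energy 3.6 kcal/mol: they differ by the correction, +15.3 kcal/mol. +14.3 kcal/mol is the entropy term by itself: where two molecules moved and turned freely, one unit does so at the saddle point, and the rest has become vibration. 318 steps counted for the class: a median correction of +14.6 kcal/mol, four in five between +13.6 kcal/mol and +15.5 kcal/mol; this step's correction lies inside that range. The rule to carry over: electronic barrier plus 14.6 kcal/mol gives the barrier in free energy, within 1.0 kcal/mol for at least four in five counted steps. Here: 3.6 kcal/mol plus 14.6 kcal/mol makes 18.2 kcal/mol, against 18.9 kcal/mol computed: 0.7 kcal/mol apart, inside the margin.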